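I start with what is drawn. The reactant is `C[N:6]1C[C:5](O)=[N:9][C:7]1=O`, a ring of five atoms. N6 carries a methyl group. On one side of N6 sits the ring methylene, on the other the carbonyl carbon C7. C5 bears a hydroxyl group and is drawn with a double bond to N9. N9 links C5 to C7. The product is `C[N:6]1C[C@@:5]1(O)[N:9]=[C:7]=O`. There N6, the methylene carbon and C5 make a ring of three atoms, and C5 carries the hydroxyl group and an isocyanate group through N9.

Next I list the bonds. N6-C5 forms. N6-C7 breaks. C5-N9 drops to a single bond. C7-N9 rises to a double bond. The reacting atoms N6, C5, N9 and C7 form a ring of four atoms at the transition state.

What would somebody say who had only these drawings? The forecaster reasoned that the lone pair on N6 is shared with the carbonyl group at C7, so N6 should be a poor nucleophile. It reasoned that N6 would have to give up that sharing. The forecaster judged the product side to be the less stable one, so the transition state was expected to be late. On the same grounds a costly barrier was expected. For the sequence, the forecaster argued that N6 would have to attack C5 to push electrons onto N9. Only then, the forecaster thought, could N9 drive the cleavage at C7. The path was therefore expected to run in two stages, with ring closure coming ahead of the cleavage.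

Now I walk the path myself. I need conventions before any number. For the energies, energies are given in electronic energy at B3LYP-D3(BJ)/def2-SVP in the gas phase, unless something else is named, and a barrier is counted from the minimum at the reactant end of the path. For the bonds, by bond order is meant the Wiberg bond order in the IAO basis, by charge the IAO charge.

I begin at the reactant end and look at where N6 stands toward its two carbon partners. In the calculation, at 1% of the stretch of the path in which the bonds change the electronic energy at B3LYP-D3(BJ)/def2-SVP in the gas phase is 13.9 kcal/mol above the minimum at the reactant end of the path, with N6-C5 at 2.28 Å (bond order 0.02), N6-C7 at 1.44 Å (1.01).

Where is the top? The transition state lies at 78% of the stretch of the path in which the bonds change. I look at the same two distances there, and at their bond orders. At the saddle point, at 78% of the stretch of the path in which the bonds change the electronic energy at B3LYP-D3(BJ)/def2-SVP in the gas phase is 67.3 kcal/mol above the minimum at the reactant end of the path, with N6-C5 at 1.69 Å (bond order 0.59), N6-C7 at 1.74 Å (0.56).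

I commit to the height. The climb comes out as a 67.3 kcal/mol barrier in electronic energy above the minimum at the reactant end of the path at B3LYP-D3(BJ)/def2-SVP in the gas phase. A single-point check on the same geometry yields a 66.1 kcal/mol barrier in electronic energy above the minimum at the reactant end of the path at ωB97M-V/def2-TZVP//B3LYP-D3(BJ)/def2-SVP in the gas phase. Against that height, the blind forecast of 50.0 kcal/mol for the barrier in electronic energy above the minimum at the reactant end of the path at B3LYP-D3(BJ)/def2-SVP in the gas phase lies 17.3 kcal/mol under the calculated value.

Next question: how do the two bonds at N6 share the path? For the new bond, N6-C5 reaches half of its change at 74% of the stretch of the path in which the bonds change. For the old bond, N6-C7 reaches half of its change at 77% of that stretch. Now the sequence. The blind forecast that N6-C5 would change before N6-C7 along the path does not hold: along the path N6-C5 and N6-C7 change together.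

What about the position of the saddle point? The forecast that the transition state would be late does not hold: judged by how far the bond changes have come, the transition state is central.

One matter is left, the shape of the path as a whole: the forecast that the path would run in two stages does not hold: the path runs in one stage.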